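`N=[C:2]=[CH2:5].C[CH2:7][NH:6]N`

What sits on and next to the reacting atoms? A methyl group stands on C7 and an amino group on N6, and C2 carries a nitrogen that bears one hydrogen. The step as drawn is `N=[C:2]=[CH2:5].C[CH2:7][NH:6]N>>[H]/N=[CH:2]\[CH3:5].C/[CH:7]=[N:6]/N`. The steps classed with this one are steps that start from two molecules, taken from a public data set and computed anew; they share one pattern of bonds with it: two carbon-hydrogen bonds form, a carbon-hydrogen bond breaks, a hydrogen-nitrogen bond breaks, a carbon-nitrogen single bond becomes a double bond and a carbon-carbon double bond becomes a single bond. The sorting looks at the changing bonds and at which of them share an atom, at nothing beyond in the molecules; the members hold up to 10 non-hydrogen atoms.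

What are the two molecules? One is a cumulated chain of three heavy atoms: C5, a methylene end, is double-bonded to C2, and C2 is double-bonded to the nitrogen. C2 carries no hydrogen. The other is ethylhydrazine: C7 is a methylene carbon between the methyl group and N6, and N6 bears H6 and the amino group.

Which bonds change, and between which atoms? Hydrogen H7 passes from C7 to C2: C7-H7 breaks and C2-H7 forms. Hydrogen H6 passes from N6 to C5: N6-H6 breaks and C5-H6 forms. C7-N6 rises to a double bond, and C5-C2 drops to a single bond. At the saddle point the reacting atoms form a ring of six atoms.

What is new in the products? One is an imine, in which C2 now bears the former H7 and a methyl group made from C5. The other is a hydrazone, with one hydrogen on C7 and none on N6.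

Geometries from B3LYP-D3(BJ)/def2-SVP; on them electronic energies in the gas phase, barriers from the separated molecules.

This step's barrier reads 48.1 kcal/mol at M06-2X/def2-TZVP and 48.0 kcal/mol at ωB97M-V/def2-TZVP, a move by -0.1 kcal/mol. Over 62 steps of the class, computed alike, that change has a median of +0.6 kcal/mol; its middle eight tenths run from -0.1 kcal/mol to +1.1 kcal/mol: this step lies at the lower edge of that span. The class's median move, +0.6 kcal/mol, is smaller than the allowance, so it is the allowance that counts; for a next step computed alike expect the barrier at ωB97M-V/def2-TZVP within 0.7 kcal/mol of its barrier at M06-2X/def2-TZVP plus the class's median: the sum lay that near in eight of ten or more of the steps counted. This step itself: 48.1 kcal/mol at M06-2X/def2-TZVP against 48.0 kcal/mol at ωB97M-V/def2-TZVP, 0.1 kcal/mol apart; with the median added 48.7 kcal/mol, 0.7 kcal/mol apart: within the allowance; for this one step adding the median widens the miss. The 62 steps counted include this step.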